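Which of the three bonds in play has moved furthest by the time the saddle point is reached? The step as drawn: `O=[N+]([O-])c1ccc([C:1]#[CH:7])cc1.C[B:5](Cl)[Cl:8]>>C[B:5](Cl)/[CH:7]=[C:1](/c1ccc([N+](=O)[O-])cc1)[Cl:8]`.

The step drawn here, read from left to right, is a haloboration of an alkyne, boron and the halogen adding to one side over four centres. Partner A is `[CH:7]#[C:1]c1ccc([N+](=O)[O-])cc1`, which bears C1 and C7, and partner B is `C[B:5](Cl)[Cl:8]`, which bears B5 and Cl8.

Reading the drawing first. C7 is the terminal alkyne carbon and keeps its hydrogen; C1 carries the aryl ring, with the nitro group para to it. B5 holds a methyl group and two chlorines, one of them Cl8. Two bonds form, C7-B5 and C1-Cl8, and one breaks, B5-Cl8. C7-C1 goes from a triple bond to a double bond. So Cl8 has to leave boron and land on the other alkyne carbon. Open points for me: does Cl8 still hold on to boron once boron has reached C7, and how close has it come to C1?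

The path opens with B5-Cl8 at 1.77 Å at the reactant end of the path. The optimised saddle point has 1.66 Å for C7-B5 and 2.46 Å for C1-Cl8 and 2.01 Å for B5-Cl8 at the transition state. The path closes with C7-B5 at 1.55 Å at the product end of the path and C1-Cl8 at 1.75 Å.

Now to put a figure on progress: by bond order is meant the Wiberg bond order in the IAO basis, by charge the IAO charge, at B3LYP-D3(BJ)/def2-SVP. C7-B5 stands at 71% of its change in bond order at the transition state, and C1-Cl8 stands at 24% of its change in bond order. B5-Cl8 stands at 40% of its change in bond order. Back to my opening question: at the transition state, B5-Cl8 is less advanced than C7-B5, and B5-Cl8 is further along than C1-Cl8 at the transition state. Where does the saddle point lie between the two ends? On average the three forming and breaking bonds stand at 45% of their change in bond order at the transition state, and this is a central transition state.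

Which partner gives electrons on the way there? Partner A has given up 0.34 e of charge at the transition state, and partner B has taken up 0.34 e of charge at the transition state.

Then the height of the step. Convention for these notes: what follows is electronic energy with zero-point energy at ωB97M-V/def2-TZVP on geometries from B3LYP-D3(BJ)/def2-SVP in the gas phase, with each barrier counted from the separated molecules, wherever nothing else is named. The climb comes out as a barrier of 17.6 kcal/mol at ωB97M-V/def2-TZVP//B3LYP-D3(BJ)/def2-SVP in the gas phase, in electronic energy with zero-point energy, above the separated molecules.

What does it cost to bend each partner into its saddle-point shape? The electronic distortion energy of partner A at B3LYP-D3(BJ)/def2-SVP in the gas phase, 19.2 kcal/mol, is smaller than that of partner B, 31.5 kcal/mol. The full balance on that footing: the 19.2 kcal/mol of electronic energy to distort partner A, the 31.5 kcal/mol of electronic energy to distort partner B and the electronic interaction energy of -38.0 kcal/mol between them add up to the barrier of 12.7 kcal/mol in electronic energy above the separated molecules at B3LYP-D3(BJ)/def2-SVP in the gas phase.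

And where does the step end? It closes with a reaction energy of -12.6 kcal/mol at ωB97M-V/def2-TZVP//B3LYP-D3(BJ)/def2-SVP in the gas phase, in electronic energy with zero-point energy, between the separate, relaxed molecules of the two sides.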